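`C[C@H]1SC(=O)C(C)(C)[C:3]1=[O:8].[FeH2:6]<-1<-2(<-[P:4](c3ccccc3)(c3ccccc3)CC[NH:5]2CC[P:7]1(c1ccccc1)c1ccccc1)<-[C-]#[O+]`

A: Start with what stays the same on both sides of the step.

B: The organic partner keeps its ring, which holds sulfur, a thioester carbonyl, a carbon with a pair of methyl groups and a carbon with a methyl group of its own. C3 sits between those carbons and stays bonded to O8.

A: On the iron, H6a, carbon monoxide and the pincer remain, and H5 stays on N5, which is linked through ethylene chains to P4 and P7.

B: Here is the whole step. `C[C@H]1SC(=O)C(C)(C)[C:3]1=[O:8].[FeH2:6]<-1<-2(<-[P:4](c3ccccc3)(c3ccccc3)CC[NH:5]2CC[P:7]1(c1ccccc1)c1ccccc1)<-[C-]#[O+]>>C[C@H]1SC(=O)C(C)(C)[C@H:3]1[O-:8].[FeH+:6]<-1<-2(<-[P:7](CC[NH:5]1CC[P:4]2(c1ccccc1)c1ccccc1)(c1ccccc1)c1ccccc1)<-[C-]#[O+]`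

A: The step is the shift of a hydride from a pincer complex of iron to a carbonyl group, as far as the ion pair.

B: Arrows in the drawing mark ligands that give both electrons of the bond.

A: The source of both energies and geometries is the neural network potential OrbMol v2.

B: The two molecules make up a single complex at the start. All three points were computed with paired spins, as a singlet.

A: What sits on Fe6 in the starting form?

B: The ligands of Fe6 at the start include carbon monoxide and an amine pincer with two diphenylphosphino arms. H6a and H6b are bonded to Fe6 too.

A: And what changes across the step?

B: By the drawing, C3-H6b forms, and Fe6-H6b breaks. It is not drawn, but at the end H6b is still held by Fe6 as well. The step ends at an ion pair, in which O8 is held by H5 on N5.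

A: The forecaster was given the drawing, the kind of step, the method and a note on the starting form, but no number. The forecaster read the starting complex as a neutral iron dihydride in which H6a, across from H6b, pulled hard on the bond opposite and left Fe6-H6b weak and hydridic. Carbon monoxide withdrew some density, it reasoned, but the phosphine arms and the amine kept the metal rich enough to give electrons. It judged C3 electrophilic, a ring ketone helped by the thioester carbonyl and the sulfur-bearing carbon, and reasoned that the ring held that carbonyl open despite some crowding from the gem-dimethyl carbon. The forecaster took H5 to steady the growing alkoxide at O8, which promised a modest barrier. The forecaster judged that separating charge in a bare pair was costly, but it reasoned that a tight pair, with O8 beside the cationic iron, H6a steadying the open site and the ring pulling on the negative charge, pointed to a mildly uphill step. From that uphill step it expected a somewhat late saddle point, and it judged that the strongly electrophilic ketone kept the saddle point from being very late.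

B: What did the calculation find for the moving hydrogen?

A: Fe6-H6b is 1.67 Å at the top of the barrier, and C3-H6b is 1.64 Å at the top of the barrier. The guess for Fe6-H6b at the transition state, 1.66 Å, ended up 0.01 Å too short, and for C3-H6b at the saddle point the forecast was 1.62 Å, 0.02 Å too short.

B: What about the oxygen?

A: O8···H5 reads 1.98 Å at the top of the barrier, and N5-H5 is 1.03 Å at the top of the barrier. O8-C3 comes to 1.24 Å at the top of the barrier.

B: And the iron?

A: At the top of the barrier Fe6-N5 reads 2.07 Å, and Fe6-P4 is 2.18 Å at the top of the barrier. Fe6-P7 is 2.21 Å at the top of the barrier, and Fe6-H6a is 1.52 Å at the top of the barrier. Bond lengths at the start and the end are left out, as too few were checked.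

B: OrbMol v2 imitates ωB97M-V/def2-TZVPD; a small network taught at this level on similar steps corrected the electronic energies.

A: The electronic energies include no zero-point energy, and a hydrogen moves in this step.

B: Counting starts at the starting minimum, with gas-phase electronic energy.

A: The step begins with a climb of 6.8 kcal/mol to the saddle point.

B: A single conformer and arrangement of the partners was followed, and a lower one is not ruled out.

A: On the barrier the forecaster offered 11.0 kcal/mol, which is 4.2 kcal/mol too high. The second minimum sits 2.5 kcal/mol above the first. That leaves a barrier that comes to 4.3 kcal/mol for the way back. On the end minus the start the forecaster gave 5.0 kcal/mol, which is 2.5 kcal/mol too high.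

B: The other steps of the cycle were left out.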